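How does this ring form: which of the two new bonds comes first, and how high is the way up?

Let us start with what the drawing shows. The step is `[CH2:4]=[CH:6][CH:7]=[O:5].Clc1ccc([CH:1]=[CH2:8])cc1>>Clc1ccc([C@H:1]2[O:5][CH:7]=[CH:6][CH2:4][CH2:8]2)cc1`. On the alkene partner, C1 carries the chlorophenyl ring and C8 is a bare methylene end. On the other partner, C4 is a methylene end joined by its double bond to C6, and C7 next to C6 bears the aldehyde oxygen O5. Two bonds form, C4-C8 and O5-C1. In the drawn product, C6-C7 rises to a double bond, C4-C6 drops to a single bond, C7-O5 drops to a single bond and C8-C1 drops to a single bond. The product holds a ring of six atoms.

The step drawn here, read from left to right, is a hetero-Diels-Alder reaction of a heterodiene with an alkene.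

The forecaster reasoned that the chlorophenyl ring would stabilise positive character at C1. It expected C8 to be the nucleophilic end of the alkene and C4 to be the electrophilic end of the heterodiene. From this the forecaster reasoned that C4-C8 should form first and that O5-C1 should lag. The forecaster expected a path in one stage, since the oxygen should close as soon as the first bond had committed. The forecaster judged the transition state to be central, since C4-C8 would be substantially formed while O5-C1 would stay long. The forecaster reasoned that the heterodiene would lose its conjugation on reaction and that the alkene would be only modestly electron-rich, and it judged the barrier's height from these two points.

Now to the path. Unless something else is named, barriers are counted from the complex of the two partners and given in electronic energy, in the gas phase, at B3LYP-D3(BJ)/def2-SVP. Also, by bond order is meant the Wiberg bond order in the IAO basis.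

Watch the pairs C4 with C8 and O5 with C1 on the path: 3% into the stretch of the path in which the bonds change, the electronic energy at B3LYP-D3(BJ)/def2-SVP in the gas phase stands at 8.1 kcal/mol above the complex of the two partners; C4-C8 is 2.56 Å long (bond order 0.08), O5-C1 is 2.63 Å long (0.04).

Where does the transition state lie? 38% of the stretch of the path in which the bonds change lies before the transition state.

For the height of the summit, the calculation gives a barrier of 24.5 kcal/mol in electronic energy above the complex of the two partners at ωB97M-V/def2-TZVP//B3LYP-D3(BJ)/def2-SVP in the gas phase. Alongside it stands a barrier of 18.7 kcal/mol in electronic energy above the complex of the two partners at B3LYP-D3(BJ)/def2-SVP in the gas phase. The blind forecast of 25.0 kcal/mol for the barrier in electronic energy above the complex of the two partners at B3LYP-D3(BJ)/def2-SVP in the gas phase proved 6.3 kcal/mol too high.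

Do the two forming bonds change together or one after the other? The blind forecast that C4-C8 would change before O5-C1 along the path holds: along the path O5-C1 lags behind C4-C8. The forecast that the path would run in one stage holds: along the path the bonds change in one stage. Taking each bond alone, C4-C8 has made half of its change by 37% of the stretch of the path in which the bonds change, and O5-C1 has made half of its change by 65% of that stretch.

In terms of bond progress, the blind forecast that the transition state would be central does not hold: at the transition state the two forming bonds stand, on average, at 36% of their change in bond order; under 40% counts as early and over 60% as late, so it is early; the per cent of the stretch measures something else, the place on the way.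

The bonds to watch are again C4-C8 and O5-C1: 76% into the stretch of the path in which the bonds change, the electronic energy at B3LYP-D3(BJ)/def2-SVP in the gas phase stands at 4.4 kcal/mol above the complex of the two partners; C4-C8 is 1.57 Å long (bond order 0.95), O5-C1 is 1.92 Å long (0.61). At 76% of that stretch the path is not yet at its end: the energy there lies 29.6 kcal/mol above the minimum at the product end of the path. The step has a reaction energy of -25.2 kcal/mol in electronic energy between the minima at the two ends of the path at B3LYP-D3(BJ)/def2-SVP in the gas phase. This step's numbers are for its exo transition state, which lies above the endo one.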